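`c1cc(C2OCCO2)cc([C:4]2=[CH:5][C:9](=[O:1])[C:7](=[O:10])[O:8]2)c1`

On the board stands a five-membered ring with one oxygen in it and two carbonyl groups side by side. C4 carries an aryl ring, and that aryl ring bears a dioxolane further round. C5 carries a hydrogen, C9 bears O1 as its carbonyl oxygen, C7 bears O10, and O8 links C7 back to C4. Written out in full, the step is `c1cc(C2OCCO2)cc([C:4]2=[CH:5][C:9](=[O:1])[C:7](=[O:10])[O:8]2)c1>>c1cc(C2OCCO2)cc([C:4]([CH:5]=[C:9]=[O:1])=[O:8])c1.[C-:7]#[O+:10]`.

As drawn, from left to right, this step is a loss of carbon monoxide from a furan-2,3-dione to an alpha-oxoketene.

Reading across the arrow, O8-C7 and C7-C9 both break, C7-O10 rises to a triple bond, and C7 leaves with O10 as carbon monoxide. In what stays behind, C5-C4 drops to a single bond, C9-C5 rises to a double bond and O8-C4 rises to a double bond. An aryl ketone now stands at C4, and a ketene ends at C9.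

What should all this cost? The forecaster pictured two bonds breaking in one transition state with the new pi bonds only partly formed. The forecaster reasoned that a small ring holding two adjacent carbonyls should be electron-poor and should lose the fragment more cheaply. The forecaster judged the price of two sigma bonds to be roughly balanced by the stability of carbon monoxide. It expected the step to end uphill in electronic energy.

Before we write any number down, we settle our terms: unless something else is named, an energy here is an electronic energy at ωB97M-V/def2-TZVP on geometries from B3LYP-D3(BJ)/def2-SVP in the gas phase, and a barrier is counted from the reactant at its lowest located minimum. For the climb itself, the calculation gives a 28.3 kcal/mol barrier in electronic energy above the reactant at its lowest located minimum at ωB97M-V/def2-TZVP//B3LYP-D3(BJ)/def2-SVP in the gas phase. The blind forecast of 32.0 kcal/mol for the barrier in electronic energy above the reactant at its lowest located minimum at ωB97M-V/def2-TZVP//B3LYP-D3(BJ)/def2-SVP in the gas phase was 3.7 kcal/mol too high.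

Now we walk along the kinds of energy, one at a time. Next on the board we write a 25.6 kcal/mol barrier in electronic energy with zero-point energy above the reactant at its lowest located minimum at ωB97M-V/def2-TZVP//B3LYP-D3(BJ)/def2-SVP in the gas phase. Then comes a 26.3 kcal/mol barrier in enthalpy above the reactant at its lowest located minimum at ωB97M-V/def2-TZVP//B3LYP-D3(BJ)/def2-SVP in the gas phase. The step after that brings us to a 24.1 kcal/mol barrier in free energy (harmonic, 1 atm) above the reactant at its lowest located minimum at ωB97M-V/def2-TZVP//B3LYP-D3(BJ)/def2-SVP in the gas phase. Changing the standard state, we write a 24.1 kcal/mol barrier in free energy (harmonic, 1 M) above the reactant at its lowest located minimum at ωB97M-V/def2-TZVP//B3LYP-D3(BJ)/def2-SVP in the gas phase.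

The treatment of low modes after Grimme gives each vibration an entropy between that of a harmonic oscillator and that of a free rotor, closer to the rotor the softer the vibration, while zero-point energy and enthalpy stay harmonic. With that treatment we have a 24.6 kcal/mol barrier in free energy (low modes after Grimme, 1 atm) above the reactant at its lowest located minimum at ωB97M-V/def2-TZVP//B3LYP-D3(BJ)/def2-SVP in the gas phase. At the other standard state we have a 24.6 kcal/mol barrier in free energy (low modes after Grimme, 1 M) above the reactant at its lowest located minimum at ωB97M-V/def2-TZVP//B3LYP-D3(BJ)/def2-SVP in the gas phase.

Where does the count begin? So far we have started from the reactant at its lowest located minimum. A second starting point stands on the board, and it carries a 28.3 kcal/mol barrier in electronic energy above the minimum at the reactant end of the path at ωB97M-V/def2-TZVP//B3LYP-D3(BJ)/def2-SVP in the gas phase.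

Where does the step lead? The calculation reports a reaction energy of 12.5 kcal/mol in electronic energy between the minima at the two ends of the path at ωB97M-V/def2-TZVP//B3LYP-D3(BJ)/def2-SVP in the gas phase. We also note a reaction energy of 19.2 kcal/mol in electronic energy between the minima at the two ends of the path at B3LYP-D3(BJ)/def2-SVP in the gas phase. The board then takes a reaction energy of 14.4 kcal/mol in electronic energy between the separate, relaxed molecules of the two sides at ωB97M-V/def2-TZVP//B3LYP-D3(BJ)/def2-SVP in the gas phase. The blind forecast of 8.0 kcal/mol for the reaction energy in electronic energy between the separate, relaxed molecules of the two sides at ωB97M-V/def2-TZVP//B3LYP-D3(BJ)/def2-SVP in the gas phase was 6.4 kcal/mol too low.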